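`CO[C:1]([CH:3]=[CH2:5])=[CH2:4].C/[CH:2]=[CH:7]/[N+](=O)[O-]>>CO[C:1]1=[CH:3][CH2:5][C@@H:7]([N+](=O)[O-])[C@H:2](C)[CH2:4]1`

`C[C:1]([CH:3]=[CH2:5])=[CH2:4].C/[CH:2]=[CH:7]/[N+](=O)[O-]>>C[C:1]1=[CH:3][CH2:5][C@@H:7]([N+](=O)[O-])[C@H:2](C)[CH2:4]1`

As drawn, from left to right, either reaction is a Diels-Alder reaction.

The methoxy member carries a methoxy group on C1 and the methyl member a methyl group on C1; this is the single change between the two structures. In each member one partner is a conjugated diene of four carbons, C4, C1, C3 and C5, with double bonds C1-C4 and C3-C5 linked through the single bond C3-C1. The other partner is the same in both: a nitroalkene with the double bond C7-C2, a nitro group on C7 and a methyl group on C2. Two bonds form, C5-C7 and C4-C2, each joining an end of the diene to a carbon of the alkene. C5-C3, C1-C4 and C7-C2 each drop to a single bond, and C3-C1 rises to a double bond. The varied group sits on C1, an inner carbon of the diene that forms no new bond; C1 is bonded directly to C4, which forms C4-C2. Each product is a cyclohexene, a ring of six carbons running C1, C3, C5, C7, C2, C4, in which C7 and C2 are neighbouring stereocentres and C1 holds the varied group on the ring double bond.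

The barriers are told in electronic energy, all of them at B3LYP-D3(BJ)/def2-SVP; the two barriers have one kind of zero: the separated molecules; each structure is the one optimised in the gas phase, and the solvent model is laid on it by a single point; a gap is called only where it is larger than 1.0 kcal/mol. The barriers in the gas phase are 9.5 kcal/mol for the methoxy member and 10.5 kcal/mol for the methyl member: 1.0 kcal/mol apart, and so too close to call. In a conductor-like polarizable continuum model of toluene the barrier is 9.2 kcal/mol for the methoxy member and 10.7 kcal/mol for the methyl member; between the two lies a gap of 1.5 kcal/mol, the methoxy member being the lower. The change from the gas phase to the conductor-like model of toluene moves the methoxy member's barrier by -0.3 kcal/mol and the methyl member's by +0.2 kcal/mol; the gap, the methyl member's barrier less the methoxy member's, goes from +1.0 kcal/mol to +1.5 kcal/mol: a move of 0.5 kcal/mol. Across 3,493 counted pairs of 3,736 reactions in this class, the median size of a barrier's move is 0.4 kcal/mol, that of a gap's move 0.2 kcal/mol; 0.5 kcal/mol or less holds for eight of ten gaps; among the 2,041 pairs with a called gap in the gas phase the order is the same in the conductor-like model of toluene for 1,891, the other way round for none and too close to call for 150; the count holds this pair too. As for a further pair of this class, the gap in the gas phase carries over to the conductor-like model of toluene as it is, within 0.5 kcal/mol in eight cases of ten; a barrier by itself moves by 0.4 kcal/mol in the median, at least twice as far as a gap (0.2 kcal/mol); what is counted is how the change of medium carries through a pair, not the error of the continuum model. Worked on this pair: a move of 0.5 kcal/mol, within the 0.5 kcal/mol that eight of ten keep; too close to call in the gas phase, the pair's order is called in the conductor-like model of toluene: the methoxy member has the lower barrier.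

How often such an estimate holds was counted on some computed cases of the class; for further cases it may hold less often.

Each member's transition state is the exo one; the endo paths are not compared here. On the same geometries the more reliable ωB97M-V/def2-TZVP gives gas-phase barriers of 17.1 kcal/mol for the methoxy member and 17.5 kcal/mol for the methyl member.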